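Look at which groups sit on the reacting atoms in `O=c1o[cH:2][c:7](C(F)(F)F)[cH:8][cH:6]1.CC(=O)[C:9]#[CH:3]>>CC(=O)[C:9]1=[CH:3][C@H:2]2OC(=O)[C@@H:6]1[CH:8]=[C:7]2C(F)(F)F`. The pyrone `O=c1[cH:6][cH:8][c:7](C(F)(F)F)[cH:2]o1` is a six-membered ring holding one oxygen and a ring carbonyl group. Notice that C2 is bonded directly to the ring oxygen, while C6 is bonded to the ring carbonyl carbon. The trifluoromethyl group sits on C7, the neighbour of C2, and C8 links C7 to C6. In the alkyne `[CH:3]#[C:9]C(C)=O`, the acetyl group sits on C9, and C3 is the terminal carbon with its hydrogen. Two new bonds form, C2-C3 and C6-C9, and they give you `CC(=O)C1=C[C@H]2OC(=O)[C@@H]1C=C2C(F)(F)F`.

The step drawn here, read from left to right, is a Diels-Alder reaction of a 2-pyrone with an alkyne.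

What would you predict from these structures alone? The forecaster reasoned that both new bonds would form in a single motion, through one transition state. The forecaster reasoned that the ring oxygen would make C2 the nucleophilic end of the diene and that the ring carbonyl would pull density away from C6, but this polarity is mistaken: these groups make C6 the nucleophilic end and C2 the electrophilic one. It reasoned that the acetyl group would make C3 the electrophilic end of the alkyne. The forecaster concluded that C2-C3 should change earlier along the path than C6-C9. The forecaster thought that the cost would lie mainly in what the pyrone ring would give up and in bending the linear alkyne. The forecaster argued that the extensive bond reorganization should put the transition state roughly midway, a central one.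

Now you walk the path. What follows is electronic energy at B3LYP-D3(BJ)/def2-SVP in the gas phase wherever nothing else is named, with each barrier counted from the complex of the two partners. The bond orders are of Wiberg's kind, in the IAO basis and the charges are IAO charges.

Begin with C6-C9 and C2-C3: 4% into the stretch of the path in which the bonds change, the electronic energy at B3LYP-D3(BJ)/def2-SVP in the gas phase stands at 12.5 kcal/mol above the complex of the two partners; C6-C9 is 2.73 Å long (bond order 0.04), C2-C3 is 2.49 Å long (0.08).

Where does the transition state lie? The transition state comes at 35% of the stretch of the path in which the bonds change. The blind forecast that the transition state would be central does not hold: judged by how far the bond changes have come at the transition state, 33% on average (under 40% early, over 60% late), the transition state is early; the per cent of the stretch says where it lies on the way, which is another measure.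

Do C2-C3 and C6-C9 change together or one after the other? The blind forecast that C2-C3 would change before C6-C9 along the path holds: along the path C2-C3 changes before C6-C9. In detail, C2-C3 reaches half of its change at 40% of the stretch of the path in which the bonds change, while C6-C9 reaches half of its change at 57% of that stretch. You can see the same pair at the saddle point: C2-C3 is further along than C6-C9 at the transition state.

As for the shape of the whole path, the blind forecast that the path would run in one stage holds: the path has a single stage.

How high is the climb? The calculation offers a barrier in electronic energy above the complex of the two partners at ωB97M-V/def2-TZVP//B3LYP-D3(BJ)/def2-SVP in the gas phase that comes to 25.1 kcal/mol. Alongside it stands a barrier in electronic energy above the complex of the two partners at B3LYP-D3(BJ)/def2-SVP in the gas phase that comes to 22.4 kcal/mol. The blind forecast of 21.0 kcal/mol for the barrier in electronic energy above the complex of the two partners at B3LYP-D3(BJ)/def2-SVP in the gas phase was 1.4 kcal/mol too low, which counts as a hit.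

Go on past the summit. Look again at C6-C9 and C2-C3: 49% into the stretch of the path in which the bonds change, the electronic energy at B3LYP-D3(BJ)/def2-SVP in the gas phase stands at 18.5 kcal/mol above the complex of the two partners; C6-C9 is 2.33 Å long (bond order 0.39), C2-C3 is 1.85 Å long (0.66).

At 49% of that stretch the path is not yet at its end: the energy there lies 51.9 kcal/mol above the minimum at the product end of the path. The calculation gives a reaction energy in electronic energy between the minima at the two ends of the path at B3LYP-D3(BJ)/def2-SVP in the gas phase that comes to -33.4 kcal/mol.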